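`CN(C)C(=O)[C@H:8]1[CH2:7][C@@H:5]2[CH:10]=[CH:9][C@H:3]1[CH:4]=[CH:1]2`

One substituent stands out in the drawing, a dimethylamide group on C8, and C8 is bonded to the bridgehead carbon C3: `CN(C)C(=O)[C@H:8]1[CH2:7][C@@H:5]2[CH:10]=[CH:9][C@H:3]1[CH:4]=[CH:1]2>>CN(C)C(=O)[CH:8]=[CH2:7].[cH:5]1[cH:10][cH:9][cH:3][cH:4][cH:1]1`. Next to C8 sits C7, a plain methylene, bonded to the other bridgehead carbon, C5. The bridgeheads are also linked through two short bridges, and C10-C9 and C4-C1 are the double bonds drawn in those bridges. Two bonds break, C5-C7 and C3-C8. C8-C7 rises to a double bond and leaves as the alkene with the amide on it, and the six carbons C5, C10, C9, C3, C4 and C1 remain as the arene.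

As drawn, from left to right, this step is a retro-Diels-Alder loss of an alkene from a bicyclooctadiene to an arene.

The saddle point and the minima on both sides were optimised at B3LYP-D3(BJ)/def2-SVP, and every other level here is a single point on those structures. The transition state is s-cis: the non-reacting carbonyl group on C8 has its oxygen on the same side of its bond to C8 as the forming double bond C8-C7. How high is this saddle point? And how far apart do the numbers lie from one level to the next?

For the energies, what follows is electronic energy at B3LYP-D3(BJ)/def2-SVP in the gas phase wherever nothing else is named, with each barrier counted from the reactant at its lowest located minimum. The geometry's own level gives a barrier of 23.0 kcal/mol in electronic energy above the reactant at its lowest located minimum at B3LYP-D3(BJ)/def2-SVP in the gas phase. Swapping the basis set brings a barrier of 22.6 kcal/mol in electronic energy above the reactant at its lowest located minimum at B3LYP-D3(BJ)/6-31G(d)//B3LYP-D3(BJ)/def2-SVP in the gas phase. A change of method on that basis set comes out at a barrier of 29.5 kcal/mol in electronic energy above the reactant at its lowest located minimum at M06-2X/6-31G(d)//B3LYP-D3(BJ)/def2-SVP in the gas phase. With that method on another basis set, the calculation has a barrier of 27.7 kcal/mol in electronic energy above the reactant at its lowest located minimum at M06-2X/def2-TZVP//B3LYP-D3(BJ)/def2-SVP in the gas phase. A third method, on that basis set, yields a barrier of 30.1 kcal/mol in electronic energy above the reactant at its lowest located minimum at ωB97X-D/def2-TZVP//B3LYP-D3(BJ)/def2-SVP in the gas phase.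

What does the whole step come to at each level? The computed values open with a reaction energy of -5.5 kcal/mol in electronic energy between the separate, relaxed molecules of the two sides at B3LYP-D3(BJ)/def2-SVP in the gas phase and a reaction energy of -5.8 kcal/mol in electronic energy between the separate, relaxed molecules of the two sides at B3LYP-D3(BJ)/6-31G(d)//B3LYP-D3(BJ)/def2-SVP in the gas phase. Next stand a reaction energy of 1.3 kcal/mol in electronic energy between the separate, relaxed molecules of the two sides at M06-2X/6-31G(d)//B3LYP-D3(BJ)/def2-SVP in the gas phase and a reaction energy of -3.7 kcal/mol in electronic energy between the separate, relaxed molecules of the two sides at M06-2X/def2-TZVP//B3LYP-D3(BJ)/def2-SVP in the gas phase. The list closes with a reaction energy of -3.6 kcal/mol in electronic energy between the separate, relaxed molecules of the two sides at ωB97X-D/def2-TZVP//B3LYP-D3(BJ)/def2-SVP in the gas phase.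

Now the shifts of the barrier, taken in the same order. Start with the swapped basis set: in electronic energy in the gas phase, the change from B3LYP-D3(BJ)/def2-SVP to B3LYP-D3(BJ)/6-31G(d)//B3LYP-D3(BJ)/def2-SVP moves the barrier, counted from the reactant at its lowest located minimum, by 0.3 kcal/mol, which counts as about the same. With the method changed on that basis set, in electronic energy in the gas phase, the change from B3LYP-D3(BJ)/def2-SVP to M06-2X/6-31G(d)//B3LYP-D3(BJ)/def2-SVP raises the barrier, counted from the reactant at its lowest located minimum, by 6.5 kcal/mol. With that method on the other basis set, in electronic energy in the gas phase, the change from B3LYP-D3(BJ)/def2-SVP to M06-2X/def2-TZVP//B3LYP-D3(BJ)/def2-SVP raises the barrier, counted from the reactant at its lowest located minimum, by 4.7 kcal/mol. And for the third method, in electronic energy in the gas phase, the change from B3LYP-D3(BJ)/def2-SVP to ωB97X-D/def2-TZVP//B3LYP-D3(BJ)/def2-SVP raises the barrier, counted from the reactant at its lowest located minimum, by 7.1 kcal/mol.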